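Read the left side of the drawing for what sits at the reacting atoms: `C[C:7]#[N+:4][O-:9].COC(=O)[C:2]#[C:1]C(F)(F)F>>COC(=O)[c:2]1[o:9][n:4][c:7](C)[c:1]1C(F)(F)F`. The step drawn here, read from left to right, is a 1,3-dipolar cycloaddition of a nitrile oxide to an alkyne.

The reacting part of the nitrile oxide is a chain of three atoms: C7, N4 and O9. A methyl group sits on C7, which is joined to N4 by a triple bond. N4 carries a formal positive charge, and O9, at the end of the chain, carries a formal negative charge. O9 is bonded to N4 and to nothing else.

The alkyne has a triple bond between C1 and C2, and neither carbon bears a hydrogen. C1 carries a trifluoromethyl group. C2 carries a methyl ester group: the carbonyl carbon is attached directly to C2, and it holds a doubly bonded oxygen and a methoxy group. The two ends of the alkyne can therefore be told apart, and the drawing pairs them with the ends of the nitrile oxide in one particular way.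

C7, the carbon with the methyl group, joins C1, the carbon with the trifluoromethyl group, in the new bond C7-C1. O9 joins C2, the carbon with the ester group, in the new bond O9-C2. These are the two bonds that form. C7-N4 and C1-C2, each a triple bond on the left, are ring bonds on the right. At the saddle point the reacting atoms C7, N4, O9, C2 and C1 form a ring of five atoms.

The product holds a new ring of five atoms with oxygen and nitrogen as neighbours, each ring carbon keeps its group, and the formal charges are gone.

Counted from the separated molecules; in this class two molecules meet at the saddle point; all at B3LYP-D3(BJ)/def2-SVP in the gas phase, the geometries and harmonic frequencies too. The energy that vibrations keep at absolute zero, the zero-point energy, differs between starting point and saddle point: that difference is added. The barrier goes from 4.1 kcal/mol in electronic energy to 4.9 kcal/mol with zero-point energy: by +0.8 kcal/mol. In the 118 reactions counted for this class the median correction is +0.6 kcal/mol, four in five from +0.3 kcal/mol to +1.0 kcal/mol. For a further reaction of the class: its electronic barrier plus 0.6 kcal/mol, margin 0.4 kcal/mol: enough in at least four of five counted reactions. This reaction's own sum, 4.7 kcal/mol, misses the computed 4.9 kcal/mol by 0.2 kcal/mol: inside the margin.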